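Note to self, structures first. In `[CH:3]#[N+:1][CH2-:4].C1COC([C:6]#[N:5])O1>>C1COC([C:6]2=[N:5][CH2:4][N:1]=[CH:3]2)O1`, C3 carries one hydrogen, C4 carries two hydrogens, and C6 is bonded to a ring carbon that also bears two oxygens. The step drawn here, read from left to right, is a 1,3-dipolar cycloaddition of a nitrile ylide to a nitrile. On the left, the ylide `[CH:3]#[N+:1][CH2-:4]` is a chain of three heavy atoms, C3, N1 and C4, with a positive formal charge on N1 and a negative one on C4. N1 has a triple bond to C3. The nitrile `[N:5]#[C:6]C1OCCO1` has its cyano group, C6 and N5, on a saturated ring. That ring is five-membered, with three carbons and two oxygens. On the right stands one molecule, `[CH:3]1=[N:1][CH2:4][N:5]=[C:6]1C1OCCO1`, with two five-membered rings joined by a single bond. The new ring holds three carbons and two nitrogens. C3-C6 forms and C4-N5 forms, both as new single bonds. C6-N5 drops to a double bond. In the product N1 is double-bonded to C3 and carries no formal charge. C4 carries none either, and it is bonded to both nitrogens. No pair of atoms loses its bond altogether as drawn. The energies are electronic, in the gas phase; each reaction energy is taken between the separate, relaxed molecules of the two sides; the geometries come from B3LYP-D3(BJ)/def2-SVP and stay the same at both levels. From B3LYP-D3(BJ)/def2-SVP to B3LYP-D3(BJ)/def2-TZVP this step's reaction energy goes from -64.8 kcal/mol to -59.7 kcal/mol, a shift of +5.1 kcal/mol. Over 39 counted steps of this class, the shift has a median of +6.0 kcal/mol, eight of ten from +5.2 kcal/mol to +6.6 kcal/mol; this step, one of those counted, lies under that span. Given a further step of the class, the estimate of the reaction energy at B3LYP-D3(BJ)/def2-TZVP is the value at B3LYP-D3(BJ)/def2-SVP plus 6.0 kcal/mol, with a margin of 0.8 kcal/mol, that span's farthest reach from its median; the margin tells how well the one level can stand in for the other in this class, not how accurate either is. This step by the rule: -64.8 kcal/mol plus 6.0 kcal/mol comes to -58.8 kcal/mol; the calculation at B3LYP-D3(BJ)/def2-TZVP has -59.7 kcal/mol; the difference, 0.9 kcal/mol, is outside the margin.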